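`N#C[S@:5]([S:8][CH3:1])=[O:6]>>[CH2:1]=[S:8].N#C[S:5][OH:6]`

`N#CC[S@:5]([S:8][CH3:1])=[O:6]>>[CH2:1]=[S:8].N#CC[S:5][OH:6]`

Taken from left to right as drawn, the one reaction is a syn elimination of a thiosulfinate over five centres, giving a thiocarbonyl compound and a sulfenic acid and so is the other.

The same frame serves the cyano member and the cyanomethyl member. On the left-hand side of each stands one molecule, in which the methyl carbon C1 is bonded to S8, S8 to S5, and S5 doubly to O6. On the right-hand side of each stand two molecules: the same thiocarbonyl compound, built on C1 and S8, and a sulfenic acid, in which S5 is bonded to O6 and O6 to the former H1. In both members the right-hand side has the new bond H1-O6, while H1-C1 and S8-S5 are gone. C1-S8 rises to a double bond, and S5-O6 drops to a single bond. The one group changed is the group on S5, an atom whose bonds change, and it stands there on both sides, in the sulfenic acid on the right. In the cyano member the nitrile carbon is bonded directly to S5; in the cyanomethyl member a methylene carbon lies between them.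

One definition serves both members: right-hand side less left-hand side, taken between the separate, relaxed molecules of the two sides; what is compared throughout is the reaction energy at B3LYP-D3(BJ)/def2-SVP in the gas phase; reaction energies are ranked with their signs, the more negative being the lower, and not ranked at 1.0 kcal/mol or less apart; reactants and products keep the structures optimised at B3LYP-D3(BJ)/def2-SVP, where their harmonic frequencies are computed as well; in the free energies the temperature is 298.15 K and each molecule is an ideal gas at 1 atm; two product molecules have more free motion than the one reactant had, and only the free energy counts that gain of entropy.

The cyano member has a reaction energy of 10.8 kcal/mol in electronic energy, the cyanomethyl member one of 19.6 kcal/mol; the cyano member's reaction energy is the lower of the two, by 8.8 kcal/mol.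

For the reaction energy in free energy the calculation returns -2.2 kcal/mol for the cyano member and 5.8 kcal/mol for the cyanomethyl member: a difference of 8.0 kcal/mol, and the cyano member lies lower.

On paper, the cyanomethyl member's reaction forwards and the cyano member's backwards add up to an exchange, whose energy is the cyanomethyl member's reaction energy less the cyano member's.

Between electronic energy and free energy the shifts in reaction energy are -13.0 kcal/mol for the cyano member, -13.8 kcal/mol for the cyanomethyl member; that takes the difference from +8.8 kcal/mol to +8.0 kcal/mol: a change of 0.8 kcal/mol.

The count for this class covers 64 pairs built from 51 reactions: the median shift of a reaction energy is 13.8 kcal/mol in size, the median change of a difference 0.3 kcal/mol; eight in ten differences change by 0.7 kcal/mol or less; 52 pairs can be ranked in electronic energy, and in free energy the ranking is unchanged in 50, reversed in none and lost, as too close, in 2; this pair was itself counted.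

For one more pair from the class, estimate the difference in free energy by the one in electronic energy; eight times out of ten the two lie within 0.7 kcal/mol; of the 52 ranked pairs the ranking survives in 50; single reaction energies are shifted at least twice as much, 13.8 kcal/mol against 0.3 kcal/mol in the median; the 0.7 kcal/mol reflects how the differences scatter, not how accurate the harmonic treatment is.

For this pair the rule is off by 0.8 kcal/mol, a miss outside the 0.7 kcal/mol that covers eight pairs in ten; the ranking is the same both times: the cyano member lies lower in electronic energy and in free energy.

How often such an estimate holds was counted on some computed cases of the class; for further cases it may hold less often.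

Oxidised sulfur needs a larger basis than def2-SVP. On the same geometries the more reliable ωB97M-V/def2-TZVP gives electronic reaction energies of +17.5 kcal/mol for the cyano member and +23.4 kcal/mol for the cyanomethyl member. In free energy that makes +4.5 kcal/mol for the cyano member, which is uphill, not downhill.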